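What does swapping the cyanomethyl group on the cyclohexene for a trifluoromethyl group do to the barrier of this cycloaddition?

Let us begin with the drawing. The cyanomethyl member runs `C[C:9]#[N+:2][CH2-:1].N#CC[C:8]1=[CH:4]CCCC1>>C[C:9]1=[N:2][CH2:1][C@:8]2(CC#N)CCCC[C@H:4]12`, and the trifluoromethyl member takes `FC(F)(F)[C:8]1=[CH:4]CCCC1` as its ring partner. Both members share the other reactant, `[CH2-:1][N+:2]#[C:9]C`, which has N2 between the end carbon C1 and C9, with a methyl group on C9. C8 and C4 are the two carbons of the ring double bond. C9-C4 forms and C1-C8 forms, so a ring closes through N2.

The group that varies stands on C8, an atom that gains a bond. C4 carries a hydrogen. In the cyanomethyl group a methylene stands between C8 and the cyano group, whereas the trifluoromethyl group joins C8 through the carbon that bears its three fluorines.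

From the structures alone, the forecaster reasoned that C1 would be the nucleophilic end (probably a mistake, as in a simple nitrile ylide that end is usually the nitrile carbon, here C9) and that the barrier would depend mainly on how low the alkene's empty orbital lay. The forecaster expected the trifluoromethyl group to lower that orbital appreciably. The forecaster thought a cyano group one carbon removed would withdraw only weakly. The forecaster expected a penalty from the size of the trifluoromethyl group at C8, and the larger lobe of the empty orbital should lie on C4. The forecaster concluded that the electronic gain would outweigh both penalties and leave the trifluoromethyl member with the lower barrier.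

Unless something else is named, barriers are counted from the separated molecules and given in electronic energy, in the gas phase, at ωB97M-V/def2-TZVP//B3LYP-D3(BJ)/def2-SVP. The blind forecast that the trifluoromethyl member would have the lower barrier holds: the barrier in electronic energy above the separated molecules at ωB97M-V/def2-TZVP//B3LYP-D3(BJ)/def2-SVP in the gas phase for the trifluoromethyl member, 6.5 kcal/mol, is lower than that for the cyanomethyl member, 8.6 kcal/mol. On the size of the gap, the blind forecast of 3.0 kcal/mol for the gap by which the trifluoromethyl member would lie below the other, both barriers taken in electronic energy above the separated molecules at ωB97M-V/def2-TZVP//B3LYP-D3(BJ)/def2-SVP in the gas phase, came out 0.9 kcal/mol too large, which counts as a hit. From one member to the other, the barrier in electronic energy above the separated molecules at ωB97M-V/def2-TZVP//B3LYP-D3(BJ)/def2-SVP in the gas phase of the cyanomethyl member lies 2.1 kcal/mol above that of the trifluoromethyl member.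

Now for the transition states, one bond at a time. The group stands on C8. The bond to ask about is therefore the one that closes there, C1-C8.

Setting the two members side by side, C1-C8 at the transition state of the cyanomethyl member, 2.51 Å, is shorter than that bond at the transition state of the trifluoromethyl member, 2.55 Å. Turning to the pair of new bonds within the cyanomethyl member, C9-C4 at the transition state of the cyanomethyl member, 2.35 Å, is shorter than C1-C8, 2.51 Å. In the other member, C9-C4 at the transition state of the trifluoromethyl member, 2.36 Å, is shorter than C1-C8, 2.55 Å.

How far has each bond come? Here the bond orders are of Wiberg's kind, in the IAO basis, at B3LYP-D3(BJ)/def2-SVP. The two members are about the same in the C9-C4 distance, the share of its change in bond order that C9-C4 has made and the share of its change in bond order that C1-C8 has made, all at the transition state. For the cyanomethyl member, C9-C4 and C1-C8 are about equally far along at the transition state of the cyanomethyl member. For the trifluoromethyl member, C9-C4 and C1-C8 are about equally far along at the transition state of the trifluoromethyl member. Along the path, the transition state is early in both members.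

The step ends at `CC1=NC[C@]2(CC#N)CCCC[C@H]12` and at `CC1=NC[C@]2(C(F)(F)F)CCCC[C@H]12`. For these two ends, the reaction energy in electronic energy between the separate, relaxed molecules of the two sides at ωB97M-V/def2-TZVP//B3LYP-D3(BJ)/def2-SVP in the gas phase for the trifluoromethyl member, -76.7 kcal/mol, and that for the cyanomethyl member, -76.8 kcal/mol, are about the same. The level of the geometries supplies a second pair of barriers, and the barrier in electronic energy above the separated molecules at B3LYP-D3(BJ)/def2-SVP in the gas phase for the trifluoromethyl member, 3.2 kcal/mol, is lower than that for the cyanomethyl member, 5.3 kcal/mol.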